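In `FC(F)(F)O/[CH:3]=[CH:9]\[O:5][CH2:6][C:2]#[CH:7]>>FC(F)(F)O[C@@H:3]([CH:7]=[C:2]=[CH2:6])[CH:9]=[O:5]` a trifluoromethoxy group stands on C3, which also carries one hydrogen and a double bond to C9. C9 carries one hydrogen and O5. On the other side of O5 lies the methylene carbon C6, joined to C2, the inner carbon of a terminal alkyne whose end is C7, with its one hydrogen.

As drawn, from left to right, this step is a propargyl Claisen-type [3,3]-sigmatropic rearrangement to an allene.

What is each molecule? The one on the left is an open-chain ether in which O5 links the alkene to the alkyne through C6. The one on the right is an aldehyde: C9 carries O5 as its carbonyl oxygen. Its neighbour C3 bears one hydrogen, the trifluoromethoxy group and the allene C7, C2, C6, which ends in a methylene at C6. C3 is a stereocentre, drawn with one configuration.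

Which bonds are new, and which are gone? C3-C7 is the new bond, and O5-C6 is lost. C9-O5 rises to a double bond, and so does C6-C2. C3-C9 drops to a single bond. C2-C7 drops from a triple to a double bond. At the transition state the reacting atoms form a ring of six atoms.

One set of geometries, optimised at B3LYP-D3(BJ)/def2-SVP, serves both levels; electronic energies in the gas phase are used throughout; by reaction energy is meant the difference between the reactant and the product, each at its lowest located minimum.

This step's reaction energy reads -21.2 kcal/mol at M06-2X/def2-TZVP and -24.4 kcal/mol at ωB97M-V/def2-TZVP; the shift is -3.2 kcal/mol.

For this class (197 counted steps), shifts run from -3.8 kcal/mol to -2.7 kcal/mol in eight cases of ten, with a median of -3.1 kcal/mol; this step, one of those counted, lies inside that span.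

As to a further step of the class, its reaction energy at M06-2X/def2-TZVP less 3.1 kcal/mol stands for the one at ωB97M-V/def2-TZVP, usually to within 0.7 kcal/mol, that span's farthest reach from its median; the margin is on the shift between the two levels alone, not on how accurate either level is.

For this step the rule yields -21.2 kcal/mol less 3.1 kcal/mol, that is -24.3 kcal/mol; the calculation at ωB97M-V/def2-TZVP has -24.4 kcal/mol, 0.1 kcal/mol away, inside the margin.

How often such an estimate holds was counted on some computed cases of the class; for further cases it may hold less often.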